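`COC[CH:7]=[CH2:2].N#Cc1cccc([C:10](=[O:3])[O:9][OH:8])c1`

What does one group on C7 do to the step in which an alkene takes up an oxygen atom from a peroxy acid? Start from the structures, as you would at the board. Here is the reaction: `COC[CH:7]=[CH2:2].N#Cc1cccc([C:10](=[O:3])[O:9][OH:8])c1>>COC[C@@H:7]1[CH2:2][O:8]1.N#Cc1cccc([C:10]([OH:3])=[O:9])c1`. The alkene `[CH2:2]=[CH:7]COC` meets the peroxy acid `N#Cc1cccc([C:10](=[O:3])[O:9][OH:8])c1`; call this the methoxymethyl member. C2-O8 and C7-O8 form and close a ring. O8-O9 and O8-H8 break, and H8-O3 forms. The methoxycarbonyloxy member swaps the alkene for `[CH2:2]=[CH:7]OC(=O)OC`, and the peroxy acid stays as it is. Where does the varied group stand? Directly on C7, an atom that gains a bond in this step. That leaves you with open questions. Does the swap touch the barrier? Which bonds at the transition state differ between the members? Where does the charge on C7 end up?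

Take the barrier to begin with. What follows is electronic energy at ωB97M-V/def2-TZVP on geometries from B3LYP-D3(BJ)/def2-SVP in the gas phase wherever nothing else is named, with each barrier counted from the separated molecules. In the calculation, from the methoxycarbonyloxy member to the methoxymethyl member the barrier in electronic energy above the separated molecules at ωB97M-V/def2-TZVP//B3LYP-D3(BJ)/def2-SVP in the gas phase goes down by 1.6 kcal/mol, from 23.1 kcal/mol to 21.5 kcal/mol.

Now look at each transition state. By bond order is meant the Wiberg bond order in the IAO basis, by charge the IAO charge, at B3LYP-D3(BJ)/def2-SVP. Begin with C7-O8, the new bond on the atom that carries the group, and with C2-O8 beside it. Does the swap move them? The two members are about the same in the C2-O8 distance, the C7-O8 distance, the O8-H8 distance, the charge on O8, the charge on H8, the charge on O9 and the charge on O3, all at the transition state. Inside each member, the two new bonds compare like this: C2-O8 at the transition state of the methoxymethyl member, 2.07 Å, is shorter than C7-O8, 2.14 Å, and C7-O8 at the transition state of the methoxycarbonyloxy member, 2.14 Å, is longer than C2-O8, 2.05 Å.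

What about the peroxide link? O8-O9 breaks in both members. The optimised structures have O8-O9 measuring 1.81 Å at the transition state of the methoxymethyl member and O8-O9 measuring 1.84 Å at the transition state of the methoxycarbonyloxy member. Then the hydrogen, on its way from O8 to O3. H8-O3 at the transition state of the methoxymethyl member, 1.65 Å, is shorter than that bond at the transition state of the methoxycarbonyloxy member, 1.69 Å.

How far has each bond come? Take the methoxymethyl group again: O8-O9 is further along than H8-O3 at the transition state of the methoxymethyl member, and at the transition state of the methoxymethyl member, C2-O8 is further along than H8-O3. Turn to the methoxycarbonyloxy group: O8-O9 is further along than H8-O3 at the transition state of the methoxycarbonyloxy member, and H8-O3 and O8-H8 are about equally far along at the transition state of the methoxycarbonyloxy member. Its carbon side comes in as well: at the transition state of the methoxycarbonyloxy member, C7-O8 is less advanced than O8-O9. And where on the path do these structures stand? The transition state is early in both members.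

What sits on the carbon that bears the group? The charge on C7 at the transition state of the methoxymethyl member, -0.04 e, is more negative than that at the transition state of the methoxycarbonyloxy member, 0.16 e. The methylene end shows a charge of -0.20 e on C2 at the transition state of the methoxymethyl member and a charge of -0.22 e on C2 at the transition state of the methoxycarbonyloxy member.

Where does the step end, once the products have separated? The reaction energy in electronic energy between the separate, relaxed molecules of the two sides at ωB97M-V/def2-TZVP//B3LYP-D3(BJ)/def2-SVP in the gas phase for the methoxycarbonyloxy member, -52.1 kcal/mol, and that for the methoxymethyl member, -51.4 kcal/mol, are about the same.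

One comparison of barriers remains. The barrier in electronic energy above the separated molecules at B3LYP-D3(BJ)/def2-SVP in the gas phase for the methoxycarbonyloxy member, 11.2 kcal/mol, is higher than that for the methoxymethyl member, 10.1 kcal/mol.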